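`C[C:4](C)=[S+:3][O-:7].C[C:6]#[C:9]c1ccc(F)cc1`

I start with the ring in which the bonds change: at the saddle point the reacting atoms C4, S3, O7, C6 and C9 form a ring of five atoms. Now the structures. The step as drawn is `C[C:4](C)=[S+:3][O-:7].C[C:6]#[C:9]c1ccc(F)cc1>>C[C:4]1(C)[S:3][O:7][C:6](C)=[C:9]1c1ccc(F)cc1`. The step drawn here, read from left to right, is a 1,3-dipolar cycloaddition of a sulfine (a thiocarbonyl oxide) to an alkyne.

I read the left side. C4 carries two methyl groups and is double-bonded to S3. S3 bears the formal plus charge, and O7 on it bears the formal minus charge. In the alkyne, C6 carries a methyl group and C9 carries the fluorinated benzene ring. I read the right side. C4-C9 is a new bond. O7-C6 is a new bond. So two bonds form. C4-S3 drops to a single bond. C9-C6 is drawn triple on the left and double on the right.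

The saddle point and the minima on both sides were optimised at B3LYP-D3(BJ)/def2-SVP. Every other level here is a single point on those geometries. Two questions are open. What does each other level do to the barrier? And how high is the barrier at each level? Barriers are counted from the separated molecules; unless something else is named they are given in electronic energy, in the gas phase, at B3LYP-D3(BJ)/def2-SVP.

I take the shifts now, one level at a time. I keep the functional and change the basis set. Set against B3LYP-D3(BJ)/def2-SVP, B3LYP-D3(BJ)/6-31G(d)//B3LYP-D3(BJ)/def2-SVP moves the barrier, counted from the separated molecules, by 0.3 kcal/mol, which counts as about the same, both in electronic energy in the gas phase. Now I keep the basis set and change the functional. Set against B3LYP-D3(BJ)/def2-SVP, PBE0-D3(BJ)/def2-SVP//B3LYP-D3(BJ)/def2-SVP moves the barrier, counted from the separated molecules, by 0.3 kcal/mol, which counts as about the same, both in electronic energy in the gas phase. Now comes another functional with a new basis set. Set against B3LYP-D3(BJ)/def2-SVP, ωB97X-D/6-311+G(d,p)//B3LYP-D3(BJ)/def2-SVP raises the barrier, counted from the separated molecules, by 7.2 kcal/mol, both in electronic energy in the gas phase. I stay with that functional and take one last basis set. Set against B3LYP-D3(BJ)/def2-SVP, ωB97X-D/def2-TZVP//B3LYP-D3(BJ)/def2-SVP raises the barrier, counted from the separated molecules, by 13.5 kcal/mol, both in electronic energy in the gas phase.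

Now the barriers themselves, with the geometry's own level in front. On the geometries optimised at B3LYP-D3(BJ)/def2-SVP, the saddle point's and those of the minima on both sides, the barrier in electronic energy above the separated molecules in the gas phase comes to 13.1 kcal/mol at B3LYP-D3(BJ)/def2-SVP, 12.8 kcal/mol at B3LYP-D3(BJ)/6-31G(d), 12.8 kcal/mol at PBE0-D3(BJ)/def2-SVP, 20.3 kcal/mol at ωB97X-D/6-311+G(d,p) and 26.6 kcal/mol at ωB97X-D/def2-TZVP.

That leaves the whole step, from the two separate molecules to the product. I begin with a reaction energy in electronic energy between the separate, relaxed molecules of the two sides at B3LYP-D3(BJ)/def2-SVP in the gas phase that comes to -55.7 kcal/mol. Next comes a reaction energy in electronic energy between the separate, relaxed molecules of the two sides at B3LYP-D3(BJ)/6-31G(d)//B3LYP-D3(BJ)/def2-SVP in the gas phase that comes to -55.1 kcal/mol. Then I have a reaction energy in electronic energy between the separate, relaxed molecules of the two sides at PBE0-D3(BJ)/def2-SVP//B3LYP-D3(BJ)/def2-SVP in the gas phase that comes to -62.5 kcal/mol. After that stands a reaction energy in electronic energy between the separate, relaxed molecules of the two sides at ωB97X-D/6-311+G(d,p)//B3LYP-D3(BJ)/def2-SVP in the gas phase that comes to -54.6 kcal/mol. I end with a reaction energy in electronic energy between the separate, relaxed molecules of the two sides at ωB97X-D/def2-TZVP//B3LYP-D3(BJ)/def2-SVP in the gas phase that comes to -43.8 kcal/mol.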